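The trifluoromethoxy member: `C/[CH:2]=[N+:7](/C)[O-:5].FC(F)(F)OC[C:8]#[CH:3]>>C[C@H:2]1[N:7](C)[O:5][C:8](COC(F)(F)F)=[CH:3]1`. The 3-furyl member: `C/[CH:2]=[N+:7](/C)[O-:5].c1cc(C[C:8]#[CH:3])co1>>C[C@H:2]1[N:7](C)[O:5][C:8](Cc2ccoc2)=[CH:3]1`.

Read from left to right, both reactions drawn here are of one class: each is a 1,3-dipolar cycloaddition of a nitrone to an alkyne.

Same in both: the nitrone, and the way it meets a terminal alkyne. The nitrone carbon C2 carries a methyl group and a hydrogen and is double-bonded to N7; N7 carries a second methyl group and O5, with the formal positive charge on N7 and the negative one on O5. In each alkyne, C3 is the terminal carbon with its hydrogen, C8 is the internal one, and C8 carries a methylene group. Two bonds form, C2-C3 and O5-C8. C2-N7 drops to a single bond, C3-C8 drops to a double bond, and no bond breaks outright as drawn. What differs is the one group on that methylene. In the trifluoromethoxy member it is an oxygen bearing a carbon with three fluorines; in the 3-furyl member it is a five-membered ring of four carbons and one oxygen, attached through its ring position three. Either way the group is one atom removed from C8, and it gains or loses no bond itself. Each product is a neutral five-membered ring that runs O5, N7, C2, C3, C8, with C3-C8 its double bond, methyl groups on C2 and N7, and the methylene with its group on C8.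

All barriers here are electronic energies from one level, B3LYP-D3(BJ)/def2-SVP; each structure is the one optimised in the gas phase, with the solvent model added by a single-point calculation; gaps of 1.0 kcal/mol or less are left uncalled; either member's barrier starts from the separated molecules. The barriers in the gas phase are 5.2 kcal/mol for the trifluoromethoxy member and 7.5 kcal/mol for the 3-furyl member; the trifluoromethoxy member's is the lower by 2.3 kcal/mol. In a conductor-like polarizable continuum model of toluene the barrier is 7.7 kcal/mol for the trifluoromethoxy member and 10.3 kcal/mol for the 3-furyl member; the gap is 2.6 kcal/mol, and the lower barrier is the trifluoromethoxy member's. The barriers move by +2.5 kcal/mol for the trifluoromethoxy member and by +2.8 kcal/mol for the 3-furyl member between the gas phase and the conductor-like model of toluene: the gap (the 3-furyl member's barrier less the trifluoromethoxy member's) goes from +2.3 kcal/mol to +2.6 kcal/mol and so moves by 0.3 kcal/mol. Among 266 counted pairs that 274 reactions of the class form, a barrier's move has a median size of 2.2 kcal/mol, a gap's move one of 0.2 kcal/mol, and eight of ten gaps move by no more than 0.4 kcal/mol; the order that is called in the gas phase, in 183 pairs, stands in the conductor-like model of toluene in 173, is turned round in none and is too close to call in 10; this pair is one of those counted. Turning to a further pair of the class, the estimate of the gap in the conductor-like model of toluene is the gap in the gas phase, to within 0.4 kcal/mol in eight cases of ten; a barrier by itself moves by 2.2 kcal/mol in the median, at least twice as far as a gap (0.2 kcal/mol); none of these numbers says how accurate the continuum model is. With 0.3 kcal/mol, the move of this pair's gap lies within the allowance of 0.4 kcal/mol; and the order stands: the lower barrier is the trifluoromethoxy member's in the gas phase and in the conductor-like model of toluene.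

How often such an estimate holds was counted on some computed cases of the class; for further cases it may hold less often.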